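`COC(=O)[C:5]1=[C:6](c2cc(F)cc(F)c2)[C@@H:2]2O[C@H:4]1[CH:8]=[CH:7]2`

A: C5 carries the ester group, and its double-bond partner C6 carries the difluorophenyl group. The bridgeheads C2 and C4 each hold one hydrogen and share the bridging oxygen. C2 is joined to C6 and C7, while C4 is joined to C5 and C8. C7 and C8 hold one hydrogen each across their double bond.

B: And the step as drawn?

A: `COC(=O)[C:5]1=[C:6](c2cc(F)cc(F)c2)[C@@H:2]2O[C@H:4]1[CH:8]=[CH:7]2>>COC(=O)[c:5]1[c:6](-c2cc(F)cc(F)c2)[cH:2]o[cH:4]1.[CH:7]#[CH:8]`

B: Which bonds change?

A: C2-C7 breaks and C4-C8 breaks. C2-C6 gains double-bond character, C5-C4 gains double-bond character, and C6-C5 drops to a single bond. C8-C7 becomes a triple bond. The oxygen stays bonded to C2 and C4.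

B: So what do we call it?

A: The step drawn here, read from left to right, is a retro-Diels-Alder loss of an alkyne from a 7-oxanorbornadiene to a furan.

B: What would one expect from the structures alone?

A: The forecaster reasoned that the growing furan ring would already be felt at the saddle point. It expected the ester and aryl groups to extend that conjugation and ease the climb. The forecaster judged that two strong carbon-carbon single bonds must still stretch and that the small alkyne would be a costly fragment to release.

B: And the balance of the whole step?

A: The forecaster thought that the extra pi bond would cost more than the furan ring would recover, so it expected the step to cost energy overall.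

B: Let us put numbers on this. What is the convention?

A: Unless something else is named, an energy here is an electronic energy at ωB97M-V/def2-TZVP on geometries from B3LYP-D3(BJ)/def2-SVP in the gas phase, and a barrier is counted from the reactant at its lowest located minimum.

B: How high is the climb?

A: The calculation arrives at a barrier of 42.5 kcal/mol in electronic energy above the reactant at its lowest located minimum at ωB97M-V/def2-TZVP//B3LYP-D3(BJ)/def2-SVP in the gas phase.

B: The blind forecast of 32.0 kcal/mol for the barrier in electronic energy above the reactant at its lowest located minimum at ωB97M-V/def2-TZVP//B3LYP-D3(BJ)/def2-SVP in the gas phase was 10.5 kcal/mol too low.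

A: And from the minimum at the reactant end of the path?

B: That count comes to a barrier of 42.6 kcal/mol in electronic energy above the minimum at the reactant end of the path at ωB97M-V/def2-TZVP//B3LYP-D3(BJ)/def2-SVP in the gas phase.

A: What happens if the geometries stay and the method changes?

B: Keeping the structures of the saddle point and of the minima on both sides as B3LYP-D3(BJ)/def2-SVP gave them, the barrier in electronic energy above the reactant at its lowest located minimum in the gas phase is 38.7 kcal/mol at B3LYP-D3(BJ)/def2-SVP, 40.6 kcal/mol at B3LYP-D3(BJ)/6-31G(d), 39.4 kcal/mol at M06-2X/6-311+G(d,p), 44.9 kcal/mol at ωB97X-D/def2-SVP and 42.5 kcal/mol at ωB97M-V/def2-TZVP.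

A: Set each one against the level of the geometries.

B: Going from B3LYP-D3(BJ)/def2-SVP to B3LYP-D3(BJ)/6-31G(d)//B3LYP-D3(BJ)/def2-SVP, in electronic energy in the gas phase, raises the barrier, counted from the reactant at its lowest located minimum, by 2.0 kcal/mol.

A: Then the other two?

B: Going from B3LYP-D3(BJ)/def2-SVP to M06-2X/6-311+G(d,p)//B3LYP-D3(BJ)/def2-SVP, in electronic energy in the gas phase, moves the barrier, counted from the reactant at its lowest located minimum, by 0.7 kcal/mol, which counts as about the same. Next, going from B3LYP-D3(BJ)/def2-SVP to ωB97X-D/def2-SVP//B3LYP-D3(BJ)/def2-SVP, in electronic energy in the gas phase, raises the barrier, counted from the reactant at its lowest located minimum, by 6.2 kcal/mol.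

A: Where does the step lead?

B: The step comes to a 16.1 kcal/mol reaction energy in electronic energy between the minima at the two ends of the path at ωB97M-V/def2-TZVP//B3LYP-D3(BJ)/def2-SVP in the gas phase.

A: And at the level of the geometries?

B: That level has a 14.7 kcal/mol reaction energy in electronic energy between the minima at the two ends of the path at B3LYP-D3(BJ)/def2-SVP in the gas phase.

A: And with the furan and the alkyne apart?

B: Separation brings an 18.4 kcal/mol reaction energy in electronic energy between the separate, relaxed molecules of the two sides at ωB97M-V/def2-TZVP//B3LYP-D3(BJ)/def2-SVP in the gas phase.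

A: The blind forecast of 6.0 kcal/mol for the reaction energy in electronic energy between the separate, relaxed molecules of the two sides at ωB97M-V/def2-TZVP//B3LYP-D3(BJ)/def2-SVP in the gas phase was 12.4 kcal/mol too low.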